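Bonds to account for in `C/[N:4]=[C:8](\C1CC1)[N-:5][N+:7]#[C:1]c1ccccc1F>>C[n:4]1[c:8](C2CC2)[n:5][n:7][c:1]1-c1ccccc1F`: one bond forms, C1-N4, and none breaks. N4 carries the methyl group and is doubly bound to C8. C1 carries the fluorophenyl group and stands at the other end of the chain, triply bound to N7. Joining C1 to N4 closes a ring of five atoms: N4, C8, N5, N7 and C1. Reading the two drawings side by side, C8-N4 drops to a single bond and N5-C8 rises to a double bond, while C1-N7 starts as a triple bond and ends as a ring bond. The left side carries a formal minus on N5 and a formal plus on N7; the right side carries no formal charges. The cyclopropyl group stays on C8 throughout.

As drawn, from left to right, this step is a ring closure of an N-imidoyl nitrile imine to a 4H-1,2,4-triazole.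

Open questions for these notes: how high is the barrier to this closure, what is the energy of the whole step, and how far does each number differ from one level to the next? Worth remembering that a barrier is always a barrier at some level.

The saddle point and the minima on both sides were optimised at B3LYP-D3(BJ)/def2-SVP, and every other level here is a single point on those structures. Convention for what comes next: the level is B3LYP-D3(BJ)/def2-SVP in the gas phase, the energies are given in electronic energy and a barrier is counted from the reactant at its lowest located minimum, unless something else is named.

Start with the level of the optimisation itself. For closing C1-N4, the calculation finds a barrier that comes to 4.7 kcal/mol above the reactant at its lowest located minimum, in electronic energy at B3LYP-D3(BJ)/def2-SVP in the gas phase. From open chain to closed ring, the step comes with a reaction energy that comes to -55.9 kcal/mol between the reactant and the product, each at its lowest located minimum, in electronic energy at B3LYP-D3(BJ)/def2-SVP in the gas phase.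

Next, the same basis set with the dispersion term left off. The computed step now has a barrier that comes to 6.3 kcal/mol above the reactant at its lowest located minimum, in electronic energy at B3LYP/def2-SVP//B3LYP-D3(BJ)/def2-SVP in the gas phase. The ring product then stands at a reaction energy that comes to -53.1 kcal/mol between the reactant and the product, each at its lowest located minimum, in electronic energy at B3LYP/def2-SVP//B3LYP-D3(BJ)/def2-SVP in the gas phase. At B3LYP-D3(BJ)/def2-SVP, in electronic energy, the D3(BJ) dispersion term lowers the barrier, counted from the reactant at its lowest located minimum, by 1.6 kcal/mol.

Now put the dispersion term back and swap the basis set. What is the barrier on that single point? The calculation yields a barrier that comes to 3.9 kcal/mol above the reactant at its lowest located minimum, in electronic energy at B3LYP-D3(BJ)/6-31G(d)//B3LYP-D3(BJ)/def2-SVP in the gas phase. For the whole step, there is a reaction energy that comes to -58.2 kcal/mol between the reactant and the product, each at its lowest located minimum, in electronic energy at B3LYP-D3(BJ)/6-31G(d)//B3LYP-D3(BJ)/def2-SVP in the gas phase. From B3LYP-D3(BJ)/def2-SVP to B3LYP-D3(BJ)/6-31G(d)//B3LYP-D3(BJ)/def2-SVP the barrier, counted from the reactant at its lowest located minimum, moves by 0.8 kcal/mol: the two values count as about the same; both barriers are in electronic energy in the gas phase.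

Last, a different functional with a different basis set, again on the same structures. Here the closure has a barrier that comes to 5.0 kcal/mol above the reactant at its lowest located minimum, in electronic energy at ωB97X-D/6-311+G(d,p)//B3LYP-D3(BJ)/def2-SVP in the gas phase. The ring product comes with a reaction energy that comes to -63.5 kcal/mol between the reactant and the product, each at its lowest located minimum, in electronic energy at ωB97X-D/6-311+G(d,p)//B3LYP-D3(BJ)/def2-SVP in the gas phase. From B3LYP-D3(BJ)/def2-SVP to ωB97X-D/6-311+G(d,p)//B3LYP-D3(BJ)/def2-SVP the barrier, counted from the reactant at its lowest located minimum, moves by 0.3 kcal/mol: the two values count as about the same; both barriers are in electronic energy in the gas phase.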